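In `CC[C:1](C)=[N+:5]=[N-:7]` the carbon C1 carries a methyl and an ethyl group and is bound to N5, which is bound in turn to the terminal N7. In `CCO[C:8]#[CH:6]` an ethoxy group stands on C8 of the triple bond, and C6 at the other end carries a hydrogen. The step as drawn is `CC[C:1](C)=[N+:5]=[N-:7].CCO[C:8]#[CH:6]>>CCO[C:8]1=[CH:6][N:7]=[N:5][C@:1]1(C)CC`. As drawn, from left to right, this step is a 1,3-dipolar cycloaddition of a diazo compound to an alkyne.

The drawing fixes the connections. C1-C8 forms, so the carbon with the two alkyl groups meets the carbon with the ethoxy group, and N7-C6 forms at the other end. C1-N5 drops to a single bond, and C8-C6 goes from a triple to a double bond. The atoms C1, N5, N7, C6 and C8 thus make up a ring of five atoms in the product.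

The forecaster reasoned that the two alkyl groups on C1 would make the dipole electron-rich. It reasoned that the ethoxy group would do the same for the alkyne. The forecaster judged that two such partners would make a poorly polarized pairing, and that the barrier should exceed that of an electron-poor alkyne. It also thought that the two alkyl groups on C1 would add to the barrier. For the energy of the whole step, the forecaster reasoned that trading a carbon-carbon pi bond and the diazo pi system for two new sigma bonds should release a great deal of energy. It expected the quaternary centre at C1 and a loss of enol ether conjugation to temper that release slightly, but it was mistaken about that loss, since the reactant is an alkynyl ether and the step creates the enol ether.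

The saddle point of this step has one geometry, yet its barrier can be quoted as several numbers, all of them correct. What follows is electronic energy at ωB97M-V/def2-TZVP on geometries from B3LYP-D3(BJ)/def2-SVP in the gas phase wherever nothing else is named, with each barrier counted from the separated molecules. The calculation arrives at a 10.2 kcal/mol barrier in electronic energy above the separated molecules at ωB97M-V/def2-TZVP//B3LYP-D3(BJ)/def2-SVP in the gas phase. On the height of this saddle point, the blind forecast of 23.0 kcal/mol for the barrier in electronic energy above the separated molecules at ωB97M-V/def2-TZVP//B3LYP-D3(BJ)/def2-SVP in the gas phase lies 12.8 kcal/mol over the calculated value.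

The next thing to vary is the level of theory, with the structures left untouched. With the saddle point and the minima on both sides kept as optimised at B3LYP-D3(BJ)/def2-SVP, the barrier in electronic energy above the separated molecules in the gas phase comes to 7.2 kcal/mol at B3LYP-D3(BJ)/def2-SVP, 6.2 kcal/mol at B3LYP-D3(BJ)/6-31G(d), 8.7 kcal/mol at M06-2X/6-31G(d), 10.9 kcal/mol at ωB97X-D/6-311+G(d,p) and 10.2 kcal/mol at ωB97M-V/def2-TZVP. Two of these numbers can also be read as shifts. Going from B3LYP-D3(BJ)/def2-SVP to M06-2X/6-31G(d)//B3LYP-D3(BJ)/def2-SVP, in electronic energy in the gas phase, raises the barrier, counted from the separated molecules, by 1.5 kcal/mol. Likewise, going from B3LYP-D3(BJ)/def2-SVP to ωB97X-D/6-311+G(d,p)//B3LYP-D3(BJ)/def2-SVP, in electronic energy in the gas phase, raises the barrier, counted from the separated molecules, by 3.7 kcal/mol.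

The step leads to `CCOC1=CN=N[C@]1(C)CC`, and the calculation finds a reaction energy in electronic energy between the minima at the two ends of the path at ωB97M-V/def2-TZVP//B3LYP-D3(BJ)/def2-SVP in the gas phase that comes to -65.4 kcal/mol. The same two structures yield a reaction energy in electronic energy between the minima at the two ends of the path at B3LYP-D3(BJ)/def2-SVP in the gas phase that comes to -60.7 kcal/mol. A further figure for this step is a reaction energy in electronic energy between the separate, relaxed molecules of the two sides at ωB97M-V/def2-TZVP//B3LYP-D3(BJ)/def2-SVP in the gas phase that comes to -71.0 kcal/mol. The blind forecast of -52.0 kcal/mol for the reaction energy in electronic energy between the separate, relaxed molecules of the two sides at ωB97M-V/def2-TZVP//B3LYP-D3(BJ)/def2-SVP in the gas phase lies 19.0 kcal/mol over the calculated value.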